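Groups on the reacting atoms, straight from the drawing: `CC(=O)[C:1]1=[CH:6][C:2](=O)[C@@H:9]1C>>CC(=O)/[C:1]([CH:6]=[C:2]=O)=[CH:9]\C`. C9 carries a methyl group and one hydrogen and is a stereocentre. C1 carries an acetyl group, and C6 carries one hydrogen. C2 is a ring carbonyl carbon, double-bonded to its oxygen, and it sits between C6 and C9. C1 is the other neighbour of C9, and C6-C1 is the ring double bond. The reactant is a ketone built on a four-membered ring, and that ring holds one carbon-carbon double bond. Note to self on what happens: C2-C9 breaks, the ring opens there, and no new connection between atoms appears anywhere. C6-C1 drops to a single bond. C2-C6 rises to a double bond. C1-C9 rises to a double bond. The product is an open-chain ketene: C2 now bears two double bonds, one to C6 and one to its oxygen, and C9 is now an alkene carbon.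

This reaction's class has a card (a summary in numbers, counted over reactions of one class), which rests on 41 reactions of our own computing; each is, as drawn, an electrocyclic ring opening of a cyclobutenone to a vinylketene; all of them start from a 4-methylcyclobutenone with a group at position 3; the card takes, of each reaction, the path that forms the new stereogenic double bond in the (Z) form. Energies are electronic energies at ωB97M-V/def2-TZVP//B3LYP-D3(BJ)/def2-SVP in the gas phase; a barrier counts from the minimum at the reactant end of the path. Eight of ten barriers of the card lie between 27.0 kcal/mol and 31.3 kcal/mol; the median is 27.9 kcal/mol. The card's test on itself: each member is left out in turn and given the median of the others; the mean absolute error is 1.0 kcal/mol, and 83% of the estimates lie within two kcal/mol. This reaction's own estimate, made without it, is 27.9 kcal/mol. Calculated, this reaction's barrier is 28.4 kcal/mol. Among the card's barriers this one lies inside the span that holds eight of ten. At 0.5 kcal/mol too low, the estimate's miss is smaller than the card's mean error of 1.0 kcal/mol. At the saddle point, eight of ten of the card's reactions show C2-C9 at 2.08 Å to 2.12 Å; estimate 2.09 Å, calculation 2.08 Å.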